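`C/[CH:3]=[C:1](/C)[O:5][C:4](N)=O`

Question: for the shift of the carbamoyl carbon C4 from O5 to C3 in `C/C=C(/C)OC(N)=O`, giving `CC(=O)C(C)C(N)=O`, how high is the barrier and what does the transition state look like?

The forecaster could see the two drawn structures, the list of bonds that change, and the level and medium asked for. It could see no energy, no distance and no bond order from the calculation. The structures themselves say this much. In `C/[CH:3]=[C:1](/C)[O:5][C:4](N)=O` the carbon C4, which carries an amino group and a carbonyl oxygen, is attached to O5. O5 sits on C1, and C1 is joined by a double bond to C3. In `C[CH:3]([C:4](N)=O)[C:1](C)=[O:5]` C4 is attached to C3. So C4-C3 forms and C4-O5 breaks, while C1-O5 rises to a double bond and C1-C3 drops to a single bond. The reacting atoms C1, C3, C4 and O5 form a ring of four atoms at the transition state.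

From these structures the forecaster reasoned that C4 would have to bridge O5 and C3 at once. It thought a neutral shift through four centres should be awkward in orbital terms. The forecaster argued that the amino group would make C4 a poor electrophile toward C3, and it noted that no acid or base would be there to help. The methyl groups on C1 and C3 were expected to help only mildly. The barrier was therefore expected to be of the size that the forecaster thought typical of thermal acyl shifts of this kind. For the geometry, the forecaster pictured C4 roughly equidistant from its two termini, so both partial bonds should be long and alike in extent. The forecaster concluded that the transition state would lie roughly midway between the two ends of the path.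

Now the calculation, geometry first. The optimised saddle point has a C4-C3 distance of 2.15 Å at the transition state, against a C4-C3 distance of 1.54 Å at the product end of the path. The blind forecast of 2.05 Å for C4-C3 at the transition state was 0.10 Å too short, which counts as a hit. The bond to oxygen starts from a C4-O5 distance of 1.37 Å at the reactant end of the path and shows a C4-O5 distance of 1.78 Å at the transition state. On this length, the forecast of 1.95 Å for C4-O5 was 0.17 Å too long. C4 thus sits nearer to O5 than to C3, less evenly placed than in the forecaster's roughly equidistant picture.

How far have the bonds come at that point? A word on the scheme: the bond orders are of Wiberg's kind, in the IAO basis and the charges are IAO charges, at B3LYP-D3(BJ)/def2-SVP. By that count C4-C3 stands at 36% of its change in bond order at the transition state, and C4-O5 stands at 56% of its change in bond order. On average the two forming and breaking bonds stand at 46% of their change in bond order, and along the path the bonds change in one stage. As to where the saddle point lies, the blind forecast that the transition state would be central holds: the saddle point is central.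

The energy remains. Its convention: what follows is electronic energy at ωB97M-V/def2-TZVP on geometries from B3LYP-D3(BJ)/def2-SVP in the gas phase wherever nothing else is named, with each barrier counted from the minimum at the reactant end of the path. Across the three functionals, on the geometries optimised at B3LYP-D3(BJ)/def2-SVP, the saddle point's and those of the minima on both sides, the barrier in electronic energy above the minimum at the reactant end of the path in the gas phase comes to 63.1 kcal/mol at B3LYP-D3(BJ)/def2-SVP, 67.9 kcal/mol at M06-2X/def2-TZVP and 64.8 kcal/mol at ωB97M-V/def2-TZVP. The blind forecast of 41.0 kcal/mol for the barrier in electronic energy above the minimum at the reactant end of the path at ωB97M-V/def2-TZVP//B3LYP-D3(BJ)/def2-SVP in the gas phase was 23.8 kcal/mol too low.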